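Two carbon-carbon bonds have to be made in `CO/[CH:5]=[CH:2]\[CH:4]=[CH2:8].N#C[CH:6]=[CH2:9]>>CO[C@@H:5]1[CH:2]=[CH:4][CH2:8][C@@H:6](C#N)[CH2:9]1`: C8-C6 forms and C5-C9 forms, and no bond breaks outright. One partner is a methoxy diene, an open chain of four carbons in the order C5, C2, C4, C8, with a double bond at each end of the chain. C5 carries the methoxy group through its oxygen, and that group and C4 are drawn on the same side of the double bond at C5. C8 is a plain methylene end. The other partner is acrylonitrile, where C6 carries the cyano group and C9 is the methylene end. In the diene, C8-C4 drops to a single bond, C2-C5 drops to a single bond, and C4-C2 rises to a double bond. In the alkene, C6-C9 drops to a single bond. The reacting atoms form a ring of six atoms at the transition state, which is endo with respect to the cyano group. The product carries a new ring of six carbons, with C9 as the one carbon between the methoxy-bearing C5 and the cyano-bearing C6.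

This reaction's class has a card (a summary in numbers, counted over reactions of one class), which rests on 31 reactions of our own computing; each is, as drawn, a Diels-Alder reaction; these reactions all pair a 1-substituted open-chain diene with a monosubstituted alkene; for each the path counted is the one that puts the dienophile's carbonyl, cyano or nitro group on its double bond endo (under the diene, towards its two inner carbons) and places the carbon that bears it 1,3 to the diene's substituted carbon on the new ring. All energies here are electronic, at ωB97M-V/def2-TZVP//B3LYP-D3(BJ)/def2-SVP in the gas phase, and a barrier is measured from the separated molecules. The card's barriers have a median of 18.5 kcal/mol; eight of ten lie between 14.6 kcal/mol and 22.4 kcal/mol. The card's test on itself: each member is left out in turn and given the median of the others; the mean absolute error is 3.6 kcal/mol, and 10% of the estimates lie within two kcal/mol. Without this reaction in the count the card's median, its estimate, is 17.6 kcal/mol. The calculation on this reaction itself puts the barrier at 22.7 kcal/mol. This reaction's barrier falls over the upper end of the span of eight of ten of the card's barriers. By 5.1 kcal/mol the estimate is too low: a miss larger than the card's mean error, 3.6 kcal/mol. For the two forming bonds the card keeps two counts: one of the shorter and one of the longer in each reaction; at the saddle point, the shorter forming bond (C5-C9 here): between 2.06 Å and 2.15 Å in eight of ten of the card's reactions, 2.11 Å by the card's estimate, 2.15 Å in the calculation; the longer forming bond (C8-C6 here): between 2.33 Å and 2.52 Å in eight of ten of the card's reactions, 2.42 Å by the card's estimate, 2.33 Å in the calculation.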